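Notes to self on the pyrazole closure. Seeing the two structures, the forecaster thought of a single ring-closing addition in which both new bonds would close in one event. The whole reaction is `C[N-:7][N+:1]#[C:9]c1ccc(F)cc1.Br[C:6]#[CH:4]>>C[n:7]1[n:1][c:9](-c2ccc(F)cc2)[c:6](Br)[cH:4]1`. For naming, partner A is `C[N-:7][N+:1]#[C:9]c1ccc(F)cc1`, which bears N1, N7 and C9, and partner B is `[CH:4]#[C:6]Br`, which bears C4 and C6. Reading the drawings: C9 carries the fluorophenyl ring, N7 carries the methyl group, C6 carries bromine and C4 carries hydrogen. The bond C9-C6 forms and the bond N7-C4 forms, so a five-membered ring closes. The product as drawn is `Cn1cc(Br)c(-c2ccc(F)cc2)n1`.

Now the reasoning of the forecast, kept brief. The forecaster reasoned that additions of this type would come with moderate barriers. It thought that the aryl group conjugated with C9 should steady partner A and so push the barrier up a bit. The forecaster expected both forming bonds to be long at the saddle point. It reasoned that bromine on C6 would press on the carbon-carbon contact, so that C9-C6 should lag and be the longer of the two. The forecaster concluded that the transition state would be early, since both bonds should still be distant from their final lengths.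

On to the calculation, geometry before anything else. The optimised saddle point has C9-C6 measuring 2.41 Å at the transition state. On that carbon-carbon distance, the forecast of 2.32 Å for C9-C6 is 0.09 Å shorter than the calculated value and counts as a hit. For reference, the same contact ends up as C9-C6 measuring 1.43 Å at the product end of the path. The other contact appears in the same structure as N7-C4 measuring 2.41 Å at the transition state. The forecast of 2.22 Å for N7-C4 is 0.19 Å shorter than the calculated value. In the ring it finishes as N7-C4 measuring 1.36 Å at the product end of the path.

Lengths are one way of looking at the saddle point; bond orders are another. A convention to note here: by bond order is meant the Wiberg bond order in the IAO basis, by charge the IAO charge, at B3LYP-D3(BJ)/def2-SVP. The computed structure shows C9-C6 with a bond order of 0.19 at the transition state and N7-C4 with a bond order of 0.19. The two multiple bonds that feed the new ring stand as C9-N1 with a bond order of 2.10 and C6-C4 with a bond order of 2.63. Expressed as progress, on average the two forming bonds stand at 15% of their change in bond order. As for where the saddle point sits on the path: the blind forecast that the transition state would be early holds: the saddle point is early.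

What about electron flow between the two molecules? By the fragment charges, partner A has given up 0.11 e of charge at the transition state. On the orbital side, the gap from the HOMO of partner A to the LUMO of partner B at B3LYP-D3(BJ)/def2-SVP, 5.9 eV, and the gap from the HOMO of partner B to the LUMO of partner A at B3LYP-D3(BJ)/def2-SVP, 5.9 eV, are about the same.

Energies now. The convention for these notes: energies are given in electronic energy at M06-2X/def2-TZVP//B3LYP-D3(BJ)/def2-SVP in the gas phase, unless something else is named, and a barrier is counted from the complex of the two partners. Splitting the energy of the saddle point into the parts of the two molecules, the 9.4 kcal/mol of electronic energy to distort partner A, the 7.2 kcal/mol of electronic energy to distort partner B and the electronic interaction energy of -12.3 kcal/mol between them add up to the barrier of 4.3 kcal/mol in electronic energy above the separated molecules at B3LYP-D3(BJ)/def2-SVP in the gas phase. Between the two distortion terms, the electronic distortion energy of partner B at B3LYP-D3(BJ)/def2-SVP in the gas phase, 7.2 kcal/mol, is smaller than that of partner A, 9.4 kcal/mol. A quick check on the medium, for later use: going from the gas phase to a conductor-like polarizable continuum model of acetonitrile at B3LYP-D3(BJ)/def2-SVP, in electronic energy, raises the barrier, counted from the separated molecules, by 1.2 kcal/mol. With the toluene model, going from the gas phase to the SMD (solvation model based on density) continuum model of toluene at B3LYP-D3(BJ)/def2-SVP, in electronic energy, moves the barrier, counted from the separated molecules, by 0.5 kcal/mol, which counts as about the same.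

How much energy is released over the whole step? The two ends of the path are separated by a reaction energy in electronic energy between the minima at the two ends of the path at M06-2X/def2-TZVP//B3LYP-D3(BJ)/def2-SVP in the gas phase that comes to -109.4 kcal/mol.

One more entry at the level of the geometry, this one with the other starting point: the climb comes out as a 10.5 kcal/mol barrier in electronic energy above the complex of the two partners at B3LYP-D3(BJ)/def2-SVP in the gas phase. Keep basis-set superposition in mind: with a double-zeta basis, partners that sit close use each other's basis functions, so the complex and the saddle point both come out a few kcal/mol too low relative to the separated molecules.

The remaining item is the barrier that these notes are really about. The single point on the same structures yields a 13.5 kcal/mol barrier in electronic energy above the complex of the two partners at M06-2X/def2-TZVP//B3LYP-D3(BJ)/def2-SVP in the gas phase. And for that number, the blind forecast of 13.5 kcal/mol for the barrier in electronic energy above the complex of the two partners at M06-2X/def2-TZVP//B3LYP-D3(BJ)/def2-SVP in the gas phase is exactly the calculated value and counts as a hit.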